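Four bonds are at stake in `C[CH:5]=[CH2:1].C[N:9](N)[C:3](=O)O>>C[CH:5]([CH2:1][C:3](=O)O)[N:9](C)N`: C3-C1 forms, N9-C5 forms, N9-C3 breaks, and C5-C1 drops to a single bond. Reading the labels off the drawing, C1 is the methylene end of `[CH2:1]=[CH:5]C` and takes up C3, while C5, the carbon bearing the methyl group, takes up N9. In `C[N:9](N)[C:3](=O)O`, N9 carries a methyl group and an amino group, and it keeps both in the product. C3 likewise keeps its carbonyl oxygen and its hydroxyl group. The reacting atoms C1, C3, N9 and C5 form a ring of four atoms at the saddle point.

The saddle point and the minima on both sides were optimised at B3LYP-D3(BJ)/def2-SVP, and every other level in this discussion is a single point on those geometries. The drawn structures tell us which atoms change partners, but they carry no energy. How high does this saddle point stand at each level? In which direction does each of the other levels shift the barrier, and by how much? What is shown below concerns these levels and this saddle point, and nothing beyond them.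

Unless something else is named, an energy here is an electronic energy at B3LYP-D3(BJ)/def2-SVP in the gas phase, and a barrier is counted from the separated molecules.

The first comparison keeps the basis set of the geometry's level. Set against B3LYP-D3(BJ)/def2-SVP, B3LYP/def2-SVP//B3LYP-D3(BJ)/def2-SVP raises the barrier, counted from the separated molecules, by 7.9 kcal/mol, both in electronic energy in the gas phase.

The other two levels share a basis set of their own and differ from each other in functional, and they are taken in turn. Set against B3LYP-D3(BJ)/def2-SVP, M06-2X/def2-TZVP//B3LYP-D3(BJ)/def2-SVP raises the barrier, counted from the separated molecules, by 4.0 kcal/mol, both in electronic energy in the gas phase.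

The remaining level carries the same basis set. Set against B3LYP-D3(BJ)/def2-SVP, ωB97M-V/def2-TZVP//B3LYP-D3(BJ)/def2-SVP raises the barrier, counted from the separated molecules, by 3.2 kcal/mol, both in electronic energy in the gas phase.

Now the barriers themselves, beginning at the level of the geometry, which has a barrier in electronic energy above the separated molecules at B3LYP-D3(BJ)/def2-SVP in the gas phase that comes to 48.4 kcal/mol. In the same order of levels, next comes a barrier in electronic energy above the separated molecules at B3LYP/def2-SVP//B3LYP-D3(BJ)/def2-SVP in the gas phase that comes to 56.3 kcal/mol. The pair with the shared basis set opens with a barrier in electronic energy above the separated molecules at M06-2X/def2-TZVP//B3LYP-D3(BJ)/def2-SVP in the gas phase that comes to 52.4 kcal/mol. The list closes with a barrier in electronic energy above the separated molecules at ωB97M-V/def2-TZVP//B3LYP-D3(BJ)/def2-SVP in the gas phase that comes to 51.7 kcal/mol.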